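Look at the two bonds in `N([C@@H]1CCN([C@@H](c2[c:7](c(OC)ccc2OC)[O-:8])c2ccncc2)C1)C(=O)OC(C)(C)C.C[CH2:6][Br:1]>>[C@@H]1(CN(CC1)[C@@H](c1[c:7](c(ccc1OC)OC)[O:8][CH2:6]C)c1ccncc1)NC(OC(C)(C)C)=O.[Br-:1]`: O8-C6 has to form and C6-Br1 has to break. The change drawn is an SN2 attack on an alkyl halide by an aryloxide. In the reactants, the substrate carries its negative charge on O8, which sits on the ring carbon C7, and the bromoethane has C6, its methylene carbon, bonded to Br1. In the products, O8 is bonded to C6 and Br1 stands alone as bromide.

What, then, is the barrier of this step? You have one saddle point, so how can several numbers belong to it? Which kind of energy do you quote, and from where do you count?

Let us fix a convention: the measure is gas-phase electronic energy, from the separated molecules, where nothing else is named. The neural network potential OrbMol v2 gave both energies and geometries. For the saddle point of this step you then have a barrier that comes to 3.1 kcal/mol above the separated molecules, in electronic energy. The path started from a single initial conformer.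

Now keep the saddle point and change the kind of energy. What happens when you leave the bare electronic energy? On the scale of free energy (298 K and 1 atm, Grimme's treatment of low modes), the barrier counted from the isolated molecules lies 12.9 kcal/mol higher than in electronic energy. What is meant by that treatment of low modes? Each vibration's entropy lies between that of a harmonic oscillator and that of a free rotor, the softer the vibration, the closer to the rotor, while zero-point energy and enthalpy stay harmonic. With this treatment the saddle point stands at a barrier that comes to 16.0 kcal/mol above the separated molecules, in free energy.

Now turn to the zero of the count. You have two partners here, so do you count from the molecules apart, or from the pair that they form? The electronic barrier is 11.9 kcal/mol higher from the partners' complex than from the separate molecules. On that second count the saddle point stands at a barrier that comes to 15.0 kcal/mol above the complex of both partners, in electronic energy. The calculation also holds, for the same saddle point, a barrier that comes to 15.7 kcal/mol above the two partners' complex, in free energy. The potential imitates ωB97M-V/def2-TZVPD.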